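Take `N[c:1]1[cH:3][c:7](O)[nH][cH:6]1>>N[C:1]1=[CH:3][C@:7]2(O)N[C@H:6]12` and tell me which bonds between C1, C3, C6 and C7 have to be made and which have to be broken. Its class: steps of two public data sets, computed anew, in which bonds between the same elements form, break and change their order in the same pattern.

Now read the left side with me. What is the reactant? It is a five-membered ring of four carbons and one nitrogen, and that nitrogen carries a hydrogen. Walk round the ring from the amino group: C1 bears it, C3 bears a hydrogen, C7 bears a hydroxy group, the nitrogen comes next, and C6 bears a hydrogen and closes the ring back to C1. Drawn with its double bonds in place, the ring has one between C1 and C6 and one between C7 and C3. Where do C7 and C6 stand? Each is bonded to the ring nitrogen, and no bond joins the two carbons.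

What has to be made? One bond: C7-C6 forms, across the ring. Does anything have to be broken outright? No: every ring bond of the reactant is still there in the product. What changes is bond order: C7-C3 drops to a single bond, C1-C6 drops to a single bond, and C1-C3 rises to a double bond.

And what do you find on the right? New in the product are a three-membered ring of C7, C6 and the nitrogen and a four-membered ring of C1, C3, C7 and C6, the two rings sharing C7-C6. C7 now bears its hydroxy group, the nitrogen, C3 and C6, and C6 bears its hydrogen, the nitrogen, C1 and C7.

Gas phase, electronic energies, barriers from the minimum at the reactant end of the path; the geometries come from B3LYP-D3(BJ)/def2-SVP. At M06-2X/def2-TZVP this step's barrier is 82.2 kcal/mol, at ωB97M-V/def2-TZVP 81.0 kcal/mol: a move by -1.2 kcal/mol. That move has a median of -1.2 kcal/mol in its class (60 steps computed alike) and runs from -1.9 kcal/mol to -0.7 kcal/mol in eight of ten: this step lies inside that span. A next step of this class computed alike: its barrier at M06-2X/def2-TZVP plus the class's median, give or take 0.7 kcal/mol, is what to expect at ωB97M-V/def2-TZVP: it held in eight of ten or more of these steps. For this step the sum is 81.0 kcal/mol and the barrier at ωB97M-V/def2-TZVP 81.0 kcal/mol: 0.0 kcal/mol apart, within the allowance; taken as it is, the barrier at M06-2X/def2-TZVP misses that at ωB97M-V/def2-TZVP by 1.2 kcal/mol; this step is one of the 60 steps counted.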